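Two molecules stand on the left of this step, and the groups on their reacting atoms can be read straight off the drawing: `COCc1cccc([C:3]#[N+:1][S-:5])c1.Br[C:2]#[CH:9]>>COCc1cccc(-[c:3]2[n:1][s:5][cH:9][c:2]2Br)c1`. As drawn, from left to right, this step is a 1,3-dipolar cycloaddition of a nitrile sulfide to an alkyne.

The first molecule, `COCc1cccc([C:3]#[N+:1][S-:5])c1`, is a benzene ring with two groups meta to each other: a methoxymethyl group and the nitrile sulfide unit. That unit is a chain of three atoms, C3, N1 and S5. C3 carries the benzene ring and is drawn with a triple bond to N1. N1 bears a formal positive charge. S5, at the open end of the chain, bears a formal negative charge and no other group. The methoxymethyl group sits on a ring carbon two positions away from the one that bears C3, so it stands on neither reacting atom.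

The second molecule, `[CH:9]#[C:2]Br`, is bromoacetylene: two carbons joined by a triple bond. C2 bears the bromine and C9 bears a hydrogen, so the two ends of this triple bond differ.

Two bonds form, C3-C2 and S5-C9. The carbon with the benzene ring joins the carbon with the bromine, and the sulfur joins the carbon with the hydrogen. C3-N1 and C2-C9 are drawn as triple bonds on the left and as ring bonds on the right. Nothing leaves: every atom of the two molecules is still present on the right, the bromine and the hydrogen included.

The product, `COCc1cccc(-[c:3]2[n:1][s:5][cH:9][c:2]2Br)c1`, has one new ring, five-membered, with nitrogen and sulfur side by side. In it C3 bears the benzene ring, C2 the bromine and C9 the hydrogen, and the formal charges are gone.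

In this class two molecules meet at the saddle point; level, geometries and harmonic frequencies: B3LYP-D3(BJ)/def2-SVP; ideal gases, 298.15 K, 1 atm each; barriers count from the separated molecules. A Gibbs free energy of activation adds to the electronic barrier the changes in zero-point energy, thermal enthalpy and, times minus the temperature, entropy. A correction of +10.6 kcal/mol leads from 7.2 kcal/mol in electronic energy to 17.8 kcal/mol in free energy. Two molecules become one unit at the saddle point, so free motion turns into vibration: the entropy term alone comes to +10.6 kcal/mol. Over 337 counted reactions of the class: a median of +12.0 kcal/mol, +10.6 kcal/mol to +13.8 kcal/mol for four in five; here it lies at the lower end of that range. A margin of 1.8 kcal/mol around the electronic barrier plus 12.0 kcal/mol took in at least four in five of these reactions: keep it for a further reaction. For this reaction the sum is 19.2 kcal/mol, the computed barrier 17.8 kcal/mol: a gap of 1.4 kcal/mol, inside the margin.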